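`Br[c:8]1[cH:4][cH:3]o[cH:5]1.C[C:6](C=O)=[CH2:2]>>C[C@:6]1(C=O)[C@@H:3]2O[C@@H:5]([C:8](Br)=[CH:4]2)[CH2:2]1`

`Br[c:8]1[cH:4][cH:3]o[cH:5]1.C[C:6]([N+](=O)[O-])=[CH2:2]>>C[C@:6]1([N+](=O)[O-])[C@@H:3]2O[C@@H:5]([C:8](Br)=[CH:4]2)[CH2:2]1`

Each of the two reactions drawn here, read from left to right, is a Diels-Alder reaction.

A single group is changed between the two drawings: the formyl member has a formyl group on C6, and the nitro member has a nitro group on that atom. The rest of the two drawings is identical. In both members the diene is a furan ring with a bromine on C8, and its ring oxygen links C3 and C5. The other partner has the double bond C6-C2: C2 is a methylene end, and C6 also carries a methyl group. Two bonds form, C3-C6 and C5-C2, and none breaks. C6-C2 drops to a single bond. In the furan ring, C3-C4 and C8-C5 each drop to a single bond, and C4-C8 rises to a double bond. The changed group thus sits directly on a reacting atom, C6, which takes one of the two new bonds. Each product has a six-membered carbon ring made of C3, C4, C8, C5, C2 and C6, with the oxygen as a bridge between C3 and C5. The bromine stays on C8, now in the double bond to C4.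

The two barriers have the same kind of zero: the separated molecules; which barrier is the lower is said only for gaps over 1.0 kcal/mol; all barriers here are electronic energies from one level, B3LYP-D3(BJ)/def2-SVP; both media use one set of geometries, optimised in the gas phase.

In the gas phase, the formyl member has a barrier of 14.0 kcal/mol and the nitro member one of 11.2 kcal/mol: the two lie 2.8 kcal/mol apart, and the nitro member has the lower barrier.

In a conductor-like polarizable continuum model of acetonitrile the calculation gives 13.3 kcal/mol for the formyl member and 9.9 kcal/mol for the nitro member; the nitro member's is the lower by 3.4 kcal/mol.

The formyl member's barrier moves by -0.7 kcal/mol from the gas phase to the conductor-like model of acetonitrile, the nitro member's by -1.3 kcal/mol; taken as the nitro member's barrier less the formyl member's, the gap is -2.8 kcal/mol in the gas phase and -3.4 kcal/mol in the conductor-like model of acetonitrile, a move of 0.6 kcal/mol.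

Among 3,459 counted pairs that 3,704 reactions of the class form, the sizes of the moves have these medians: 0.8 kcal/mol for a barrier, 0.4 kcal/mol for a gap; for eight of ten gaps the move is 1.0 kcal/mol or less; the order that is called in the gas phase, in 2,014 pairs, stands in the conductor-like model of acetonitrile in 1,714, is turned round in 3 and is too close to call in 297; this pair is one of those counted.

Should a further pair of this class come up, what the gap is in the gas phase serves as the estimate in the conductor-like model of acetonitrile, and eight of ten stay within 1.0 kcal/mol of that; the barriers themselves move at least twice as far: 0.8 kcal/mol in the median against 0.4 kcal/mol; these numbers leave aside how near the continuum model comes to the truth.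

Worked on this pair: a move of 0.6 kcal/mol, within the allowance of 1.0 kcal/mol; the pair's order holds: the nitro member has the lower barrier in the gas phase and in the conductor-like model of acetonitrile.

How often such an estimate holds was counted on some computed cases of the class; for further cases it may hold less often.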